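I start with the groups. The step as drawn is `Cl[C:6](=[CH2:4])[CH2:3][CH2:7][C:9](c1ccccc1)=[CH2:1]>>Cl[C:6]([CH2:4][CH2:1][C:9](c1ccccc1)=[CH2:7])=[CH2:3]`. I read the left side from the chlorine. The chlorine sits on C6, and C6 carries a double bond to the methylene end C4. C6 is also bonded to C3. C3 is bonded to C7. C7 is bonded to C9. C9 bears the phenyl ring and a double bond to the methylene end C1. So a double bond stands at each end of a chain of six carbons: C4, C6, C3, C7, C9, C1.

Now the bonds. C4-C1 forms. C3-C7 breaks. C6-C3 rises to a double bond. C7-C9 rises to a double bond. C4-C6 drops to a single bond. C9-C1 drops to a single bond. On the right, the chlorine still sits on C6 and the phenyl ring still sits on C9.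

As drawn, from left to right, this step is a Cope rearrangement. The molecules on the two sides of this step are the same, though atoms have changed places: the step is degenerate.

Three questions stay open. How high is the saddle point? How far does that height move when the same geometries meet other levels? Where does the path end?

I take the saddle point. Its reacting atoms form a ring of six atoms, in the boat shape. I settle the terms now: unless something else is named, an energy here is an electronic energy at ωB97M-V/def2-TZVP on geometries from B3LYP-D3(BJ)/def2-SVP in the gas phase and a barrier is counted from the reactant at its lowest located minimum. The calculation gives a barrier of 45.0 kcal/mol above the reactant at its lowest located minimum, in electronic energy at ωB97M-V/def2-TZVP//B3LYP-D3(BJ)/def2-SVP in the gas phase. I hold that as my reference.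

I now keep the structures and change only the level. One set of structures, the saddle point and the minima on both sides as optimised at B3LYP-D3(BJ)/def2-SVP, gives a barrier in electronic energy above the reactant at its lowest located minimum in the gas phase of 38.6 kcal/mol at B3LYP-D3(BJ)/def2-SVP, 40.6 kcal/mol at PBE0-D3(BJ)/def2-SVP, 39.7 kcal/mol at PBE0-D3(BJ)/def2-TZVP, 45.7 kcal/mol at ωB97X-D/def2-SVP and 45.0 kcal/mol at ωB97M-V/def2-TZVP. Next I compare with the geometry's own level. From B3LYP-D3(BJ)/def2-SVP to PBE0-D3(BJ)/def2-SVP//B3LYP-D3(BJ)/def2-SVP the barrier, counted from the reactant at its lowest located minimum, rises by 2.0 kcal/mol; both barriers are in electronic energy in the gas phase. I move on to the second comparison. From B3LYP-D3(BJ)/def2-SVP to ωB97X-D/def2-SVP//B3LYP-D3(BJ)/def2-SVP the barrier, counted from the reactant at its lowest located minimum, rises by 7.1 kcal/mol; both barriers are in electronic energy in the gas phase.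

Where does the step lead? The path closes with a reaction energy of 1.0 kcal/mol between the minima at the two ends of the path, in electronic energy at B3LYP-D3(BJ)/def2-SVP in the gas phase. I end on a reaction energy of 1.0 kcal/mol between the minima at the two ends of the path, in electronic energy at ωB97M-V/def2-TZVP//B3LYP-D3(BJ)/def2-SVP in the gas phase.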